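`C[C@@H](C1CC1)N1Cc2cc(-c3ccn4n[c:1](N)[c:6](-[c:2]5[c:4]([CH3:5])n(C)n[cH:8]5)[c:3]4[n:7]3)cc(C(F)(F)F)c2C1=O`
`Fc1ccc(-c2ccn[c:9]3c2cc[n+:14]([O-:12])[c:13]3-[c:15]2[cH:11]ccc[c:16]2[CH3:10])c(F)c1`

The part that moves is the single bond between two aromatic rings, C2-C6 in `C[C@@H](C1CC1)N1Cc2cc(-c3ccn4n[c:1](N)[c:6](-[c:2]5[c:4]([CH3:5])n(C)n[cH:8]5)[c:3]4[n:7]3)cc(C(F)(F)F)c2C1=O` (case A) and C15-C13 in `Fc1ccc(-c2ccn[c:9]3c2cc[n+:14]([O-:12])[c:13]3-[c:15]2[cH:11]ccc[c:16]2[CH3:10])c(F)c1` (case B). Each shows the passage of two linked aromatic rings through one plane. Each axis joins a lone ring to a fused pair of rings, and the lone ring turns against that pair like a door on its hinge. Both geometries and energies were computed with OrbMol v2, a neural network potential. In the drawings, the lone ring presents the same kind of flank in both molecules, whereas the fused side presents a different flank in each. The lone ring of case A is a pyrazole whose ring nitrogen beside C4 also carries a methyl group, and its partner is a pyrazole ring fused to a pyrimidine ring, with C6 between C1 and C3. The lone ring of case B is a benzene ring, and its partner is a pyridine ring fused to a second pyridine ring, with C13 between N14 and C9.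

The account begins with the first drawing. Around C2-C6 of case A, C8 bears a hydrogen, C4 bears a methyl group, C3 belongs to a fused ring and C1 bears an amino group. In the flat form of case A C4 lines up with C3, and C8 with C1. Within the fused pair, C3 is shared by both rings and is bonded to N7. Gas-phase electronic energy is meant, measured from the starting form. The calculation finds a climb of 5.6 kcal/mol to the saddle point for case A. Each barrier comes from one starting conformer only. At the top of the barrier the twist of one ring against the other of case A comes to 5°; it is about 45° in the starting form and about 50° in the final form. Where C4 of case A passes C3, the nearest approach is H5···N7 at 2.62 Å. The end of case A lies 1.0 kcal/mol above the start. The potential aims to copy ωB97M-V/def2-TZVPD.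

The second drawing follows the same sequence of points. Of the four atoms beside the axis of case B, C11 bears a hydrogen, C16 bears a methyl group, N14 bears an N-oxide oxygen and C9 belongs to a fused ring. Going through the plane brings C16 of case B past N14 and C11 past C9. Here O12 is attached to N14 and points outward from the ring, toward the path of the methyl group on C16. The twist about C15-C13 of case B goes from about 70° in the starting form to 5° at the top of the barrier and to about 70° in the final form. At the top of the barrier, where C16 of case B meets N14, H10···O12 is down to 2.24 Å. This passage costs a 27.5 kcal/mol barrier for case B. The end minus the start of case B comes to 0.0 kcal/mol, and the two count as level. From case A to case B the barrier goes up by 21.9 kcal/mol. Both methyl groups stand on the same kind of ring position, and the partners they meet on the fused side are unlike. The molecules differ in more than the groups beside the axis. The difluorophenyl group of case B and the ring bearing the trifluoromethyl group in case A both lie far from the axis. Each molecule has a single located saddle point here, and more may exist.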